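I start at the reactant end of the path. Two separate molecules stand here, and I write the step down in full: `CC[C:7]#[N+:2][O-:1].C[N:8]=[CH2:3]>>CC[C:7]1=[N:2][O:1][CH2:3][N:8]1C`. The step drawn here, read from left to right, is a 1,3-dipolar cycloaddition of a nitrile oxide to an imine.

I read the left-hand molecule, `CC[C:7]#[N+:2][O-:1]`. An ethyl group sits on C7. C7 is triple-bonded to N2. N2 carries the formal positive charge and is joined to O1, which carries the formal negative charge. That gives a chain of three atoms, with a carbon at one end and an oxygen at the other.

Now the right-hand molecule, `C[N:8]=[CH2:3]`. N8 carries a methyl group and is double-bonded to C3. C3 is a methylene end with two hydrogens.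

Next the product, `CC[C:7]1=[N:2][O:1][CH2:3][N:8]1C`. I walk round its ring: C7, N2, O1, C3, N8, and back to C7. That is a five-membered ring. The ethyl group stays on C7 and the methyl group stays on N8. The formal charges are gone.

Now I count. C7-N8 forms. O1-C3 forms. That makes two new bonds, and each joins an end of the left-hand molecule to an end of the right-hand one. N8-C3 drops to a single bond. C7-N2 is drawn triple on the left and double on the right.

Three things are open for me: the order in which the new bonds change, the place of the transition state, and its height. I fix my terms now. Here the level is B3LYP-D3(BJ)/def2-SVP in the gas phase, energies are told in electronic energy and a barrier is measured from the complex of the two partners, save where something else is named. By bond order is meant the Wiberg bond order in the IAO basis, by charge the IAO charge.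

The pairs to watch are C7 with N8 and O1 with C3. At 2% of the stretch of the path in which the bonds change, the electronic energy at B3LYP-D3(BJ)/def2-SVP in the gas phase is 7.5 kcal/mol above the complex of the two partners, with C7-N8 at 2.44 Å (bond order 0.06), O1-C3 at 2.59 Å (0.06).

Do C7-N8 and O1-C3 change together or one after the other? Along the path O1-C3 lags behind C7-N8. I want a place on the way for each bond. C7-N8 has made half of its change by 36% of the stretch of the path in which the bonds change, and O1-C3 has made half of its change by 58% of that stretch. Along the path the bonds change in one stage.

Now the saddle point. Where does the transition state lie? At the transition state the two forming bonds stand, on average, at 25% of their change in bond order; under 40% counts as early and over 60% as late, so it is early; the per cent of the stretch measures something else, the place on the way. How high does it stand? The calculation gives a barrier that comes to 14.2 kcal/mol in electronic energy above the complex of the two partners at B3LYP-D3(BJ)/def2-SVP in the gas phase. Beside it stands a barrier that comes to 16.0 kcal/mol in electronic energy above the complex of the two partners at ωB97M-V/def2-TZVP//B3LYP-D3(BJ)/def2-SVP in the gas phase.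

I turn to C7-N8 and O1-C3 once more. At 26% of the stretch of the path in which the bonds change, the electronic energy at B3LYP-D3(BJ)/def2-SVP in the gas phase is 14.2 kcal/mol above the complex of the two partners, with C7-N8 at 2.03 Å (bond order 0.33), O1-C3 at 2.38 Å (0.20).

The point at 26% of that stretch is not the path's end: its energy stands 48.1 kcal/mol above the minimum at the product end of the path. The step has a reaction energy of -33.9 kcal/mol in electronic energy between the minima at the two ends of the path at B3LYP-D3(BJ)/def2-SVP in the gas phase.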